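Look at what sits on the reacting atoms in this reaction as drawn: `COc1ccc([C:3]2=[C:4](C)[CH2:9][S@@:7](=O)[O:5][CH2:6]2)cc1>>COc1ccc([C:3]([C:4](C)=[CH2:9])=[CH2:6])cc1.O=[S:7]=[O:5]`. As drawn, from left to right, this step is a retro-hetero-Diels-Alder loss of sulfur dioxide from a sultine to a diene.

What do you have on the left? The reactant `COc1ccc([C:3]2=[C:4](C)[CH2:9][S@@:7](=O)[O:5][CH2:6]2)cc1` is a ring of six atoms, running C3, C4, C9, S7, O5, C6 and closing through the bond from C6 to C3. C3 and C4 share the carbon-carbon double bond of that ring. C3 carries the aryl ring, with a methoxy group para to the point of attachment, and C4 carries a methyl group. C9 and C6 are both methylene carbons: C9 is joined to the sulfur atom S7, and C6 to the oxygen atom O5. S7 also carries a second oxygen, doubly bonded and outside the ring, and S7 is a stereocentre as drawn.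

Which bonds have to change? Two bonds break: C9-S7 and C6-O5. No bond forms between atoms that were unbonded, and every other change happens in a bond already present. C9-C4 rises to a double bond, and C3-C6 does the same. C4-C3 drops to a single bond. O5-S7 rises to a double bond. The aryl ring, the methyl group and the outer oxygen on S7 carry no changing bond of their own.

What comes off? S7 leaves with both its oxygens as sulfur dioxide, `O=S=O`. What stays behind? The diene `[CH2:9]=[C:4](C)[C:3](=[CH2:6])c1ccc(OC)cc1`, with the aryl ring on C3, the methyl group on C4, and C6 and C9 as its two methylene ends. At the saddle point of this step, the reacting atoms form a ring of six atoms, and its shape is exo.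

Geometries from B3LYP-D3(BJ)/def2-SVP; on them electronic energies in the gas phase, barriers from the reactant at its lowest located minimum. This step's barrier is 21.2 kcal/mol at B3LYP-D3(BJ)/def2-SVP and 17.2 kcal/mol at B3LYP-D3(BJ)/def2-TZVP: it moves by -4.0 kcal/mol. Its class, 105 steps computed alike, has a median of -4.7 kcal/mol for that change, with eight of ten from -5.3 kcal/mol to -3.3 kcal/mol: this step lies inside that span. For a next step of this class computed alike: add the class's median to the barrier at B3LYP-D3(BJ)/def2-SVP and allow for 1.4 kcal/mol: in eight of ten or more of these steps the sum lay that near the barrier at B3LYP-D3(BJ)/def2-TZVP. For this step too the sum came within the allowance: 16.5 kcal/mol, 0.7 kcal/mol from its barrier at B3LYP-D3(BJ)/def2-TZVP; with nothing added the two barriers lie 4.0 kcal/mol apart; this step is itself among the 105 steps counted.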